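Fluoro member: `CCC[CH2:1][OH:7].C[C@H](F)[CH:6]=[O:3]>>CCC[CH:1]=[O:7].C[C@H](F)[CH2:6][OH:3]`

Bromo member: `CCC[CH2:1][OH:7].C[C@@H](Br)[CH:6]=[O:3]>>CCC[CH:1]=[O:7].C[C@@H](Br)[CH2:6][OH:3]`

Each of the two reactions drawn here, read from left to right, is an uncatalysed transfer of two hydrogens from an alcohol to a carbonyl group.

Same in both: the alcohol, a straight four-carbon chain whose end carbon C1 carries O7, with H7 on O7 and H1 as one of the hydrogens on C1. Same again: the aldehyde end of the partner, a three-carbon aldehyde with carbonyl carbon C6 and carbonyl oxygen O3. Two hydrogens change places, and the bookkeeping is identical for the fluoro member and the bromo member. H1 moves from carbon to carbon: H1-C1 breaks and H1-C6 forms. H7 moves from oxygen to oxygen: O7-H7 breaks and H7-O3 forms. C1-O7 rises to a double bond, and C6-O3 drops to a single bond. The one thing to keep straight is the changed group: fluorine in the fluoro member, bromine in the bromo member. It sits on the carbon next to C6, which also carries a methyl group and one hydrogen. No bond to that carbon or to the halogen forms or breaks in the drawing. Products: butanal, common to both, and a three-carbon primary alcohol with the halogen on its middle carbon, C6 now holding the former H1 and O3 holding the former H7.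

At 1.0 kcal/mol or less a gap counts as too close to call; each structure is the one optimised at B3LYP-D3(BJ)/def2-SVP, whatever the level of its energy; the barriers are told in electronic energy, in the gas phase; both members' barriers are counted from the separated molecules.

The barriers at B3LYP-D3(BJ)/def2-SVP are 16.4 kcal/mol for the fluoro member and 18.0 kcal/mol for the bromo member; between the two lies a gap of 1.6 kcal/mol, the fluoro member being the lower.

The fluoro member's barrier stands at 21.0 kcal/mol and the bromo member's at 21.8 kcal/mol at B3LYP-D3(BJ)/def2-TZVP: the two lie 0.8 kcal/mol apart, too close to call.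

Set against B3LYP-D3(BJ)/def2-SVP, B3LYP-D3(BJ)/def2-TZVP moves the fluoro member's barrier by +4.6 kcal/mol and the bromo member's by +3.8 kcal/mol; taken as the bromo member's barrier less the fluoro member's, the gap is +1.6 kcal/mol at B3LYP-D3(BJ)/def2-SVP and +0.8 kcal/mol at B3LYP-D3(BJ)/def2-TZVP, a move of 0.8 kcal/mol.

Over 250 counted pairs, made of 226 reactions of this class, the same change of level moves a barrier by 5.5 kcal/mol in the median and a pair's gap by 0.4 kcal/mol, sizes without sign; eight of ten gaps move by 0.8 kcal/mol or less; where the gap is called at B3LYP-D3(BJ)/def2-SVP, in 136 pairs, the order holds at B3LYP-D3(BJ)/def2-TZVP in 104, turns in none and is too close to call in 32; this pair is one of those counted.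

For a further pair of this class, the gap at B3LYP-D3(BJ)/def2-SVP stands for the gap at B3LYP-D3(BJ)/def2-TZVP, give or take 0.8 kcal/mol in eight cases of ten; a single barrier is another matter: its median move, 5.5 kcal/mol, is at least twice the gap's, 0.4 kcal/mol; these numbers leave aside how near either level comes to the truth.

Here the gap moves by 0.8 kcal/mol and so lies within the 0.8 kcal/mol that eight of ten keep; the pair's order, called at B3LYP-D3(BJ)/def2-SVP, comes too close to call at B3LYP-D3(BJ)/def2-TZVP.

How often such an estimate holds was counted on some computed cases of the class; for further cases it may hold less often.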